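The structures as drawn show a five-membered ring in the nitrone `C[C:5]1=[N+:8]([O-:1])CCC1`: C5 carries a methyl group and a ring carbon and stands doubly bonded to N8, and N8, with its formal positive charge, bears the oxygen O1 with its formal negative charge. The alkyne `COC(=O)OC[C:7]#[CH:6]` has a hydrogen on its terminal carbon C6, while C7 bears a methylene group that leads through an oxygen to a methyl carbonate. The reacting ends of the nitrone are C5 and O1, and each can bond to either alkyne carbon, so two paths start from the same pair of molecules. The path called substituted carbon at oxygen is drawn as `C[C:5]1=[N+:8]([O-:1])CCC1.COC(=O)OC[C:7]#[CH:6]>>COC(=O)OC[C:7]1=[CH:6][C@:5]2(C)CCC[N:8]2[O:1]1`; here C5-C6 and O1-C7 form. The path called substituted carbon at carbon is drawn as `C[C:5]1=[N+:8]([O-:1])CCC1.COC(=O)OC[C:7]#[CH:6]>>COC(=O)OC[C:7]1=[CH:6][O:1][N:8]2CCC[C@:5]21C`; here C5-C7 and O1-C6 form. Either way two bonds form, C5-N8 drops to a single bond, and a new five-membered ring closes through C5, N8, O1 and the two alkyne carbons. The triple bond between C6 and C7 remains as a double bond in that ring. In `COC(=O)OC[C:7]1=[CH:6][C@:5]2(C)CCC[N:8]2[O:1]1` the chain-bearing C7 is bonded to O1, and in `COC(=O)OC[C:7]1=[CH:6][O:1][N:8]2CCC[C@@:5]12C` it is bonded to C5. In both products C5 has four neighbours other than hydrogen: the methyl carbon, the ring carbon, N8 and an alkyne carbon.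

From these structures one would expect two influences on the choice of path. The forecaster reasoned that O1 would be the more electron-rich end of the nitrone. It reasoned that O1 should seek C7 as the alkyne carbon better able to carry partial positive character. The forecaster thought that C5 with its methyl group and ring carbon should pair with the bare terminal carbon C6. That pairing was expected to keep the carbonate chain away from C5. Both influences should point to the same path. The forecaster expected that the substituted carbon at oxygen path would have the lower barrier.

Energies are given in electronic energy at ωB97M-V/def2-TZVP//B3LYP-D3(BJ)/def2-SVP in the gas phase and a barrier is counted from the separated molecules, unless something else is named. On the barriers, the blind forecast that the substituted carbon at oxygen path would have the lower barrier does not hold: the barrier in electronic energy above the separated molecules at ωB97M-V/def2-TZVP//B3LYP-D3(BJ)/def2-SVP in the gas phase on the substituted carbon at oxygen path, 10.5 kcal/mol, and that on the substituted carbon at carbon path, 10.7 kcal/mol, are about the same.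

Each path passes through a transition state in which the reacting atoms form a ring of five atoms. By bond order is meant the Wiberg bond order in the IAO basis, at B3LYP-D3(BJ)/def2-SVP. C5-C6 stands at 37% of its change in bond order at the transition state of the substituted carbon at oxygen path, and O1-C7 stands at 28% of its change in bond order. The rival ring is built from the same atoms with the alkyne carbons exchanged. C5-C7 stands at 30% of its change in bond order at the transition state of the substituted carbon at carbon path, and O1-C6 stands at 33% of its change in bond order. O1-C6 and C5-C7 are about equally far along at the transition state of the substituted carbon at carbon path.

Set against each other, the two barriers give one gap: the barrier in electronic energy above the separated molecules at ωB97M-V/def2-TZVP//B3LYP-D3(BJ)/def2-SVP in the gas phase of the substituted carbon at carbon path and that of the substituted carbon at oxygen path lie 0.2 kcal/mol apart, which counts as about the same. The substituted carbon at oxygen path and the substituted carbon at carbon path lie too close to name a winner.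

The two saddle points can now be compared one question at a time. On the overall progress of the new bonds, the mean share of their change in bond order that the two forming bonds have made at the transition state of the substituted carbon at oxygen path, 32%, and that at the transition state of the substituted carbon at carbon path, 32%, are about the same. On the balance between the two forming bonds, the synchronicity at the transition state of the substituted carbon at carbon path, 0.95, is larger than that at the transition state of the substituted carbon at oxygen path, 0.87. As for the place of these structures along the path, the transition state is early in both paths. At the product side, the reaction energy in electronic energy between the separate, relaxed molecules of the two sides at ωB97M-V/def2-TZVP//B3LYP-D3(BJ)/def2-SVP in the gas phase on the substituted carbon at oxygen path, -50.5 kcal/mol, and that on the substituted carbon at carbon path, -50.6 kcal/mol, are about the same. A second pair of barrier values stands beside these: the barrier in electronic energy above the separated molecules at B3LYP-D3(BJ)/def2-SVP in the gas phase on the substituted carbon at oxygen path, 5.9 kcal/mol, and that on the substituted carbon at carbon path, 5.6 kcal/mol, are about the same.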